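`[SH-:1].C#C[CH2:8][N+:2](C)(C)C`

Two bonds have to change here: S1-C8 forms and C8-N2 breaks, as drawn in `[SH-:1].C#C[CH2:8][N+:2](C)(C)C>>C#C[CH2:8][SH:1].C[N:2](C)C`. The step drawn here, read from left to right, is a bimolecular nucleophilic substitution at an onium salt by an anion.

The left side is easy to read. `[SH-:1]` is a small sulfur anion: S1 carries one hydrogen and a formal negative charge. `C#C[CH2:8][N+:2](C)(C)C` is the cation of the onium salt: N2 carries four carbons, three methyl groups and the methylene carbon C8, and it bears a formal positive charge. C8 stands between N2 and the carbon-carbon triple bond. The triple bond, with its terminal hydrogen, is drawn the same on both sides of the arrow.

On the right, `C#C[CH2:8][SH:1]` has S1 on C8, and S1 keeps its hydrogen, which makes this a neutral thiol. C8 keeps its two hydrogens as well. `C[N:2](C)C` has N2 with its three methyl groups and no charge. One negative and one positive charge on the left have become two neutral molecules on the right. Both sides hold the same atoms, so nothing comes in from outside. Put plainly, the three-carbon unit with the alkyne end moves from N2 to S1, and the whole change sits on three atoms: S1, C8 and N2.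

Now to the calculation. Unless something else is named, an energy here is an electronic energy at B3LYP-D3(BJ)/ma-def2-SVP (with p functions on hydrogen) in a conductor-like polarizable continuum model of acetonitrile and a barrier is counted from the complex of the two partners; the geometries were optimised in that medium too. The bond orders are of Wiberg's kind, in the IAO basis and the charges are IAO charges. The path has a single stage.

On the way up, watch S1 and N2 around C8: at 27% of the stretch of the path in which the bonds change, the electronic energy at B3LYP-D3(BJ)/ma-def2-SVP (with p functions on hydrogen) in a conductor-like polarizable continuum model of acetonitrile is 20.6 kcal/mol above the complex of the two partners, with S1-C8 at 2.73 Å (bond order 0.19), C8-N2 at 1.90 Å (0.61).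

Where does the transition state lie? The transition state lies at 49% of the stretch of the path in which the bonds change.

How high does it stand? The calculation finds a 24.7 kcal/mol barrier above the complex of the two partners, in electronic energy at B3LYP-D3(BJ)/ma-def2-SVP (with p functions on hydrogen) in a conductor-like polarizable continuum model of acetonitrile. Beside it stands a 31.4 kcal/mol barrier above the complex of the two partners, in electronic energy at ωB97M-V/def2-TZVP//B3LYP-D3(BJ)/ma-def2-SVP (with p functions on hydrogen) in a conductor-like polarizable continuum model of acetonitrile.

How far have the two bonds come at the transition state, counted as a pair? At the transition state the two forming and breaking bonds stand, on average, at 52% of their change in bond order; under 40% counts as early and over 60% as late, so it is central; the per cent of the stretch measures something else, the place on the way.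

Then come back to S1 and N2 around C8: at 100% of the stretch of the path in which the bonds change, the electronic energy at B3LYP-D3(BJ)/ma-def2-SVP (with p functions on hydrogen) in a conductor-like polarizable continuum model of acetonitrile is 8.7 kcal/mol above the complex of the two partners, with S1-C8 at 2.03 Å (bond order 0.89), C8-N2 at 2.62 Å (0.04).

At 100% of that stretch the path is not yet at its end: the energy there lies 8.9 kcal/mol above the minimum at the product end of the path. Next comes a reaction energy that comes to -0.2 kcal/mol between the minima at the two ends of the path, in electronic energy at B3LYP-D3(BJ)/ma-def2-SVP (with p functions on hydrogen) in a conductor-like polarizable continuum model of acetonitrile.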